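`[Pd+:2]<-1<-2(<-[P:5](CC[P:3]1(C(C)C)C(C)C)(C(C)C)C(C)C)([c:4]1c(Cc3nc4cc(OC)c(cc4c(=O)[nH]3)OC)cccc1)<-[CH:6](C(=O)OC)=[CH2:1]2`

Both sides of the step keep Pd2 with its phosphorus atoms P3 and P5, the methyl ester on C6, and the aryl ring of C4, whose neighbouring ring carbon carries a methylene leading to a dimethoxyquinazolinone. Written out in full, the step runs `[Pd+:2]<-1<-2(<-[P:5](CC[P:3]1(C(C)C)C(C)C)(C(C)C)C(C)C)([c:4]1c(Cc3nc4cc(OC)c(cc4c(=O)[nH]3)OC)cccc1)<-[CH:6](C(=O)OC)=[CH2:1]2>>[Pd+:2]<-1<-2([C@H:6](C(OC)=O)[CH2:1][c:4]31c(Cc1nc4cc(c(OC)cc4c([nH]1)=O)OC)cccc3)<-[P:5](CC[P:3]2(C(C)C)C(C)C)(C(C)C)C(C)C`. What happens here is the shift of an aryl carbon from cationic palladium to a bound alkene. In the starting complex Pd2 bears bis(diisopropylphosphino)ethane. The energies and geometries are those of OrbMol v2, which is a neural network potential. On the left, Pd2 carries the aryl carbon C4 and the alkene C6-C1, in which C6 bears the ester and C1 is a terminal methylene. As drawn, C4-C1 forms, Pd2-C1 breaks, C6-C1 drops from a double to a single bond, Pd2-C6 goes from a dative to a single bond and Pd2-C4 loosens. On the right, C6 sits on Pd2 as a carbon donor with its hydrogen and its ester, and C1 is a methylene bonded to C6.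

The drawing leaves several matters open. What charge does the whole complex carry, and does anything balance it? The whole bears a single positive charge in all, and the counterion was left out. Which ligand lies opposite which carbon on Pd2? On Pd2, C4 lies opposite P3 at the start and C6 opposite P5 at the end; forms with the ligands rearranged were not examined. How does the alkene lie at the start, and must it turn before the aryl carbon reaches it? The alkene starts in the plane of the other ligands, so no turn from an upright form is in the barrier. What becomes of C4 on the metal once the new link exists? At the end C4 still fills a site on Pd2, and the drawing gives this looser hold as an arrow.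

The shape comes next, read at the three points. C4-C1 runs from 2.62 Å through 2.02 Å at the top to 1.52 Å. At the outset Pd2-C4 is 2.08 Å, at the top 2.17 Å, and Pd2-C1 runs from 2.36 Å at the outset to 2.35 Å at the top and to 2.72 Å at the finish. C6-C1 measures 1.42 Å at the top, against 1.36 Å at the outset and 1.53 Å at the finish, and at the top Pd2-C6 is 2.15 Å, at the finish 2.08 Å. Pd2-P3 runs from 2.40 Å through 2.33 Å at the top to 2.27 Å, and at the top Pd2-P5 reads 2.34 Å; it is 2.29 Å at the outset and 2.41 Å at the finish.

Then the energies. OrbMol v2 was fitted to ωB97M-V/def2-TZVPD, and a small network trained at that level on similar steps corrected the electronic energies. Zero-point energy is left out of the electronic energies. The measure is gas-phase electronic energy, from the starting form, where nothing else is named. The step carries an activation barrier of 7.5 kcal/mol in electronic energy and a free energy barrier of 7.8 kcal/mol at 298 K and one atmosphere (low modes treated after Grimme). One initial conformer stands behind the barrier. The step ends 11.3 kcal/mol below its start in electronic energy. The correction enters the electronic energy only, and the thermal terms are the potential's own. In free energy at 298 K the end lies at -10.4 kcal/mol against the start.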